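Which groups sit on or next to the reacting atoms? The step as drawn is `CCC(=O)[N-:7][N+:3](C)=[CH2:1].N#CC[CH:9]=[CH2:8]>>CCC(=O)[N:7]1[N:3](C)[CH2:1][C@H:9](CC#N)[CH2:8]1`.

As drawn, from left to right, this step is a 1,3-dipolar cycloaddition of an azomethine imine to an alkene.

What does the left side hold? One molecule is `[CH2:1]=[N+:3](C)[N-:7]C(=O)CC`. In it, C1 is a methylene end, joined by a double bond to N3. N3 carries a methyl group and a formal positive charge, and it is bonded to N7. N7 carries a formal negative charge and a propanoyl group, bonded through its carbonyl carbon. The other molecule is `[CH2:8]=[CH:9]CC#N`, with a double bond between C9 and C8. C8 is a methylene end, while C9 carries one hydrogen and a cyanomethyl group.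

What stands on the right? The product is `CCC(=O)N1C[C@@H](CC#N)CN1C`, a five-membered ring of two nitrogen and three carbon atoms, with no formal charge on either nitrogen.

Which bonds are new, and which are gone? C1-C9 forms, and N7-C8 forms. C1-N3 drops to a single bond, and C9-C8 drops to a single bond.

What sits at the former reacting carbons? C9 is the one stereocentre as drawn, bearing its hydrogen and the cyanomethyl group. C1 and C8 are ring methylene groups, bonded to N3 and N7 respectively.

Each reaction energy is taken between the separate, relaxed molecules of the two sides; all energies are electronic energies in the gas phase; both levels are run on one set of geometries, from B3LYP-D3(BJ)/def2-SVP. This step's reaction energy is -47.4 kcal/mol at M06-2X/def2-TZVP and -49.9 kcal/mol at ωB97M-V/def2-TZVP; the shift is -2.5 kcal/mol. Among the 494 steps counted for this class, the median shift is -2.9 kcal/mol and eight of ten fall between -3.5 kcal/mol and -2.4 kcal/mol; this step is among those counted and lies inside that span. For a further step in this class, the reaction energy at ωB97M-V/def2-TZVP is estimated as the one at M06-2X/def2-TZVP less 2.9 kcal/mol, give or take 0.6 kcal/mol, that span's farthest reach from its median; it is the shift's spread that the margin measures: how near either level comes to the true value is another matter. This step by the rule: -47.4 kcal/mol less 2.9 kcal/mol comes to -50.3 kcal/mol; at ωB97M-V/def2-TZVP the calculation gives -49.9 kcal/mol; the difference, 0.4 kcal/mol, is inside the margin; without the median shift the two values lie 2.5 kcal/mol apart.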